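`CC[n:1]1[n:5][c:4](C(F)F)[o:3][c:7]1=O`

The ring here has five atoms: N1, N5, C4, O3 and C7. An ethyl group sits on N1, and a difluoromethyl group sits on C4. C7 stands between N1 and O3 and carries a carbonyl oxygen. The step as drawn is `CC[n:1]1[n:5][c:4](C(F)F)[o:3][c:7]1=O>>CC[N-:1][N+:5]#[C:4]C(F)F.O=[C:7]=[O:3]`.

The step drawn here, read from left to right, is a loss of carbon dioxide from a 1,3,4-oxadiazol-2(3H)-one to a nitrile imine.

Two ring bonds break, C4-O3 and N1-C7. O3 stays on C7, and C7-O3 is drawn as a double bond in the small product `O=C=O`. The other product is the open chain `CC[N-:1][N+:5]#[C:4]C(F)F`. Its N1 still holds the ethyl group and is drawn with a negative charge, N5 is drawn with a positive charge, and C4-N5 is drawn as a triple bond. The difluoromethyl group stays on C4.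

The geometries of the saddle point and of the minima on both sides were optimised at B3LYP-D3(BJ)/def2-SVP, and every other level here is a single point on them. That leaves three open questions. What does each of the other levels do to the barrier? How high is the barrier at each level? What does the whole reaction cost at each level?

The setting, unless another is named: electronic energy, B3LYP-D3(BJ)/def2-SVP, the gas phase; a barrier is measured from the reactant at its lowest located minimum.

Begin inside the geometry's own level, with its dispersion term. At B3LYP-D3(BJ)/def2-SVP, in electronic energy, the D3(BJ) dispersion term moves the barrier, counted from the reactant at its lowest located minimum, by 0.1 kcal/mol, which counts as about the same.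

The next level carries another basis set and no dispersion term. From B3LYP-D3(BJ)/def2-SVP to B3LYP/6-31G(d)//B3LYP-D3(BJ)/def2-SVP the barrier, counted from the reactant at its lowest located minimum, moves by 0.7 kcal/mol, which counts as about the same; both barriers are in electronic energy in the gas phase.

Now the basis set of the geometry's level stays and another functional takes its place. From B3LYP-D3(BJ)/def2-SVP to PBE0-D3(BJ)/def2-SVP//B3LYP-D3(BJ)/def2-SVP the barrier, counted from the reactant at its lowest located minimum, rises by 6.4 kcal/mol; both barriers are in electronic energy in the gas phase.

A third functional comes in on that same basis set. From B3LYP-D3(BJ)/def2-SVP to ωB97X-D/def2-SVP//B3LYP-D3(BJ)/def2-SVP the barrier, counted from the reactant at its lowest located minimum, rises by 7.5 kcal/mol; both barriers are in electronic energy in the gas phase.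

The remaining shift belongs to this third functional on another basis set. From B3LYP-D3(BJ)/def2-SVP to ωB97X-D/6-311+G(d,p)//B3LYP-D3(BJ)/def2-SVP the barrier, counted from the reactant at its lowest located minimum, rises by 4.5 kcal/mol; both barriers are in electronic energy in the gas phase.

How high, then, is the barrier itself, taken in the same order? Breaking C4-O3 and N1-C7 costs a barrier of 59.0 kcal/mol at B3LYP-D3(BJ)/def2-SVP in the gas phase, in electronic energy, above the reactant at its lowest located minimum. The same saddle point carries a barrier of 59.1 kcal/mol at B3LYP/def2-SVP//B3LYP-D3(BJ)/def2-SVP in the gas phase, in electronic energy, above the reactant at its lowest located minimum. Then comes a barrier of 59.7 kcal/mol at B3LYP/6-31G(d)//B3LYP-D3(BJ)/def2-SVP in the gas phase, in electronic energy, above the reactant at its lowest located minimum. Next in line is a barrier of 65.4 kcal/mol at PBE0-D3(BJ)/def2-SVP//B3LYP-D3(BJ)/def2-SVP in the gas phase, in electronic energy, above the reactant at its lowest located minimum. The opening of the ring also shows a barrier of 66.5 kcal/mol at ωB97X-D/def2-SVP//B3LYP-D3(BJ)/def2-SVP in the gas phase, in electronic energy, above the reactant at its lowest located minimum. The last of the set is a barrier of 63.5 kcal/mol at ωB97X-D/6-311+G(d,p)//B3LYP-D3(BJ)/def2-SVP in the gas phase, in electronic energy, above the reactant at its lowest located minimum.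

That leaves the two sides of the step, the ring against the open chain with carbon dioxide. The loss of carbon dioxide comes with a reaction energy of 46.7 kcal/mol at B3LYP-D3(BJ)/def2-SVP in the gas phase, in electronic energy, between the separate, relaxed molecules of the two sides. Beside it stands a reaction energy of 42.5 kcal/mol at B3LYP/def2-SVP//B3LYP-D3(BJ)/def2-SVP in the gas phase, in electronic energy, between the separate, relaxed molecules of the two sides. Then comes a reaction energy of 42.7 kcal/mol at B3LYP/6-31G(d)//B3LYP-D3(BJ)/def2-SVP in the gas phase, in electronic energy, between the separate, relaxed molecules of the two sides. Next in line is a reaction energy of 54.9 kcal/mol at PBE0-D3(BJ)/def2-SVP//B3LYP-D3(BJ)/def2-SVP in the gas phase, in electronic energy, between the separate, relaxed molecules of the two sides. The same two sides also show a reaction energy of 53.7 kcal/mol at ωB97X-D/def2-SVP//B3LYP-D3(BJ)/def2-SVP in the gas phase, in electronic energy, between the separate, relaxed molecules of the two sides. The last of the set is a reaction energy of 46.6 kcal/mol at ωB97X-D/6-311+G(d,p)//B3LYP-D3(BJ)/def2-SVP in the gas phase, in electronic energy, between the separate, relaxed molecules of the two sides.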